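What can the frontier orbitals say about the two molecules in `c1cc([C:9]#[CH:6])ccn1.C[S:1][OH:2]>>C[S@:1]([C:9](c1ccncc1)=[CH2:6])=[O:2]`? To name them: partner A is `[CH:6]#[C:9]c1ccncc1`, which bears C6 and C9, and partner B is `C[S:1][OH:2]`, which bears S1, O2 and H2. Partner A brings the HOMO of partner A at -7.2 eV at B3LYP-D3(BJ)/def2-SVP and the LUMO of partner A at -1.7 eV at B3LYP-D3(BJ)/def2-SVP. Partner B brings the HOMO of partner B at -6.1 eV at B3LYP-D3(BJ)/def2-SVP and the LUMO of partner B at -0.1 eV at B3LYP-D3(BJ)/def2-SVP. Which pairing of a filled orbital with an empty one lies closer? The gap from the HOMO of partner B to the LUMO of partner A at B3LYP-D3(BJ)/def2-SVP, 4.4 eV, is smaller than the gap from the HOMO of partner A to the LUMO of partner B at B3LYP-D3(BJ)/def2-SVP, 7.1 eV. Orbital energies of separate molecules tell us nothing yet about electrons actually moving, and that question stays open.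

As drawn, from left to right, this step is a syn addition of a sulfenic acid to an alkyne over five centres, giving the vinyl sulfoxide. The drawing shows what has to happen. Two bonds form, C6-H2 and C9-S1, and one breaks, O2-H2. C9 carries the pyridine ring, C6 carries a hydrogen of its own, and S1 carries a methyl group.

Three things need checking. Does an intermediate stand between the two sides? What does the saddle point look like? Which partner gives up electrons?

On the first, the path runs in one stage, with a single imaginary frequency of 690i cm-1. What moves in that mode? Of the stretching of the three forming and breaking bonds in the imaginary mode, C6-H2 makes up 57%, and of the stretching of the three forming and breaking bonds in the imaginary mode, O2-H2 makes up 40%.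

On the second, the optimised structure has lengths of 1.48 Å for C6-H2 and 2.38 Å for C9-S1 and 1.14 Å for O2-H2 at the transition state. Distances alone leave the degree of change open, so a common scale is needed. Here the charges are IAO charges and the bond orders are of Wiberg's kind, in the IAO basis, at B3LYP-D3(BJ)/def2-SVP. On that scale, on average the three forming and breaking bonds stand at 38% of their change in bond order at the transition state, and this is an early transition state.

What of the hydrogen in transit? Along the path O2-H2 and C6-H2 change together, and O2-H2 and C6-H2 are about equally far along at the transition state. And the carbon-sulfur bond? C9-S1 stands at 44% of its change in bond order at the transition state.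

Now the electrons. Partner B has given up 0.19 e of charge at the transition state, and partner A has taken up 0.19 e of charge at the transition state. Which atom of partner B should we inspect? Its sulfur shows a charge of 0.32 e on S1 at the reactant end of the path and a charge of 0.62 e on S1 at the transition state.

Only the energy remains to be asked about. Unless something else is named, barriers are counted from the separated molecules and given in electronic energy, in the gas phase, at M06-2X/def2-TZVP//B3LYP-D3(BJ)/def2-SVP. How high is the climb? The calculation gives a barrier that comes to 12.8 kcal/mol above the separated molecules, in electronic energy at M06-2X/def2-TZVP//B3LYP-D3(BJ)/def2-SVP in the gas phase. Where does the step end? The computed answer is a -28.6 kcal/mol reaction energy between the separate, relaxed molecules of the two sides, in electronic energy at M06-2X/def2-TZVP//B3LYP-D3(BJ)/def2-SVP in the gas phase.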